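A forecaster working blind could see the two structures, the bonds that change, the level, the medium and what was asked, and could see no number of the calculation. The reaction as drawn is `CC(=O)[N-:1][N+:8](C)=[CH2:5].Fc1cc(F)cc([C:4]#[CH:7])c1>>CC(=O)[N:1]1[N:8](C)[CH2:5][CH:7]=[C:4]1c1cc(F)cc(F)c1`. As drawn, from left to right, this step is a 1,3-dipolar cycloaddition of an azomethine imine to an alkyne. Partner A is `[CH2:5]=[N+:8](C)[N-:1]C(C)=O`, which bears N1, C5 and N8, and partner B is `[CH:7]#[C:4]c1cc(F)cc(F)c1`, which bears C4 and C7. In partner A, N1 carries the acetyl group and a formal negative charge, while N8 carries a methyl group and a formal positive charge and is double-bonded to the methylene carbon C5. In partner B, C4 carries the difluorophenyl ring and C7 is the terminal alkyne carbon. The new bonds are C5-C7 and N1-C4. C5-N8 drops to a single bond, and C7-C4 drops to a double bond. The product holds a five-membered ring.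

The forecaster reasoned that the acetyl group would temper the reactivity of the dipole, and it judged the alkyne a poorer partner than an activated alkene. The forecaster inferred its barrier from these two points. The forecaster argued that bonds to the two carbons of a triple bond would leave both distances long at the transition state. It expected C5-C7 to be the shorter of the two, since a carbon meets a carbon there. It expected N1-C4 to be somewhat longer, since an acylated nitrogen meets an aryl-bearing carbon there. The forecaster concluded that the transition state would be central, since it expected the energy released to be offset by the lost conjugation of the alkyne, a mistaken premise, as the aryl ring stays conjugated with the C7-C4 double bond in the product.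

The optimised saddle point carries a single imaginary frequency of 368i cm-1. Its geometry has C5-C7 measuring 2.09 Å at the transition state; the forecast of 2.22 Å for C5-C7 proved 0.13 Å too long, which counts as a hit. The same structure has N1-C4 measuring 2.65 Å; the forecast of 2.45 Å for N1-C4 proved 0.20 Å too short. The product shows C5-C7 measuring 1.51 Å at the product end of the path and N1-C4 measuring 1.42 Å.

How far have the bonds come? The bond orders are of Wiberg's kind, in the IAO basis and the charges are IAO charges, at B3LYP-D3(BJ)/def2-SVP. The saddle point has a bond order of 0.38 for C5-C7 at the transition state and a bond order of 0.13 for N1-C4. The old multiple bonds stand at a bond order of 1.37 for C5-N8 and a bond order of 2.48 for C7-C4. As progress, C5-C7 stands at 37% of its change in bond order, and N1-C4 stands at 12% of its change in bond order. The two forming bonds have made 25% of their change in bond order on average. The blind forecast that the transition state would be central does not hold: this is an early transition state. Along the path the bonds change in one stage, and along the path N1-C4 lags behind C5-C7. In the motion across the saddle point, of the stretching of the two forming bonds in the imaginary mode, C5-C7 makes up 89%.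

The energies come next. Unless something else is named, barriers are counted from the complex of the two partners and given in electronic energy, in the gas phase, at ωB97M-V/def2-TZVP//B3LYP-D3(BJ)/def2-SVP. Reshaping the first molecule takes 10.6 kcal/mol of electronic energy to distort partner A into its transition-state shape at B3LYP-D3(BJ)/def2-SVP in the gas phase. The alkyne needs 8.3 kcal/mol of electronic energy to distort partner B into its transition-state shape at B3LYP-D3(BJ)/def2-SVP in the gas phase. Against these stands an electronic interaction energy of -15.7 kcal/mol between the two distorted partners at the transition state at B3LYP-D3(BJ)/def2-SVP in the gas phase. For the frontier orbitals, the gap from the HOMO of partner A to the LUMO of partner B at B3LYP-D3(BJ)/def2-SVP, 4.7 eV, is smaller than the gap from the HOMO of partner B to the LUMO of partner A at B3LYP-D3(BJ)/def2-SVP, 5.4 eV. The overall energy change is a -53.4 kcal/mol reaction energy between the minima at the two ends of the path, in electronic energy at ωB97M-V/def2-TZVP//B3LYP-D3(BJ)/def2-SVP in the gas phase. The smaller basis set places the saddle point at a barrier of 3.3 kcal/mol above the separated molecules, in electronic energy at B3LYP-D3(BJ)/def2-SVP in the gas phase. The reference figure is a barrier of 14.6 kcal/mol above the complex of the two partners, in electronic energy at ωB97M-V/def2-TZVP//B3LYP-D3(BJ)/def2-SVP in the gas phase; the blind forecast of 15.5 kcal/mol for the barrier in electronic energy above the complex of the two partners at ωB97M-V/def2-TZVP//B3LYP-D3(BJ)/def2-SVP in the gas phase proved 0.9 kcal/mol too high, which counts as a hit.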